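The pyranone `O=c1o[cH:1][cH:7][cH:2][cH:8]1` holds a chain of four ring carbons, C1, C7, C2 and C8. C1 is joined to the ring oxygen, and C8 is joined to the lactone carbonyl carbon. The second molecule, `O=C1C[C:4](=[CH2:6])C(=O)O1`, is a five-membered cyclic anhydride with an exocyclic methylene group: C6 is the methylene carbon, and C4 is a ring carbon that sits between a ring methylene group and an anhydride carbonyl carbon. In the product `O=C1C[C@@:4]2([CH2:6][C@H:1]3[CH:7]=[CH:2][C@@H:8]2C(=O)O3)C(=O)O1` the bonds C8-C4 and C1-C6 are new bonds. C8-C2, C7-C1 and C4-C6 each drop to a single bond, and C2-C7 rises to a double bond. C4 ends with four carbon neighbours and is shared by the anhydride ring and the new bridged lactone.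

The forecaster reasoned that the delocalised pyranone ring should cost extra energy to bend toward tetrahedral carbons. It thought that conjugation of the methylene group with the anhydride carbonyl would ease the addition, and that the quaternary centre made at C4 would work against it. From these points a barrier somewhat above that of a simple cycloaddition was expected. For the reaction energy, the forecaster argued that turning two pi bonds into two sigma bonds should release energy, but that the lost delocalisation and the bridged, spiro framework would take back a part of it.

For the energies, the level is ωB97M-V/def2-TZVP//B3LYP-D3(BJ)/def2-SVP in the gas phase and the energies are given in electronic energy, unless something else is named; a barrier is counted from the separated molecules. The calculation gives a barrier of 16.2 kcal/mol in electronic energy above the separated molecules at ωB97M-V/def2-TZVP//B3LYP-D3(BJ)/def2-SVP in the gas phase. On the height of the saddle point, the blind forecast of 24.0 kcal/mol for the barrier in electronic energy above the separated molecules at ωB97M-V/def2-TZVP//B3LYP-D3(BJ)/def2-SVP in the gas phase came out 7.8 kcal/mol too high. On the energy of the product side, the blind forecast of -18.0 kcal/mol for the reaction energy in electronic energy between the separate, relaxed molecules of the two sides at ωB97M-V/def2-TZVP//B3LYP-D3(BJ)/def2-SVP in the gas phase came out 10.9 kcal/mol too high.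

The kind of energy is varied next. Zero-point energy is the vibrational energy that a molecule keeps even in its lowest vibrational state. According to the calculation, going from electronic energy to electronic energy with zero-point energy raises the barrier, counted from the separated molecules, by 1.5 kcal/mol. For the thermal terms, going from electronic energy to enthalpy moves the barrier, counted from the separated molecules, by 0.8 kcal/mol, which counts as about the same. With the free energy, going from electronic energy to free energy (harmonic, 1 atm) raises the barrier, counted from the separated molecules, by 15.3 kcal/mol. With the low modes treated separately, the calculation gives a barrier of 31.9 kcal/mol in free energy (low modes after Grimme, 1 atm) above the separated molecules at ωB97M-V/def2-TZVP//B3LYP-D3(BJ)/def2-SVP in the gas phase. The change of standard state leads to a barrier of 30.0 kcal/mol in free energy (low modes after Grimme, 1 M) above the separated molecules at ωB97M-V/def2-TZVP//B3LYP-D3(BJ)/def2-SVP in the gas phase.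

The level of theory is the remaining choice: on this one geometry the barrier in electronic energy above the separated molecules in the gas phase comes to 10.6 kcal/mol at B3LYP-D3(BJ)/def2-SVP, 15.4 kcal/mol at B3LYP-D3(BJ)/def2-TZVP, 13.3 kcal/mol at M06-2X/6-311+G(d,p), 14.1 kcal/mol at ωB97X-D/def2-SVP and 16.2 kcal/mol at ωB97M-V/def2-TZVP. Against the level of the geometry itself, going from B3LYP-D3(BJ)/def2-SVP to B3LYP-D3(BJ)/def2-TZVP//B3LYP-D3(BJ)/def2-SVP, in electronic energy in the gas phase, raises the barrier by 4.8 kcal/mol. With another functional, going from B3LYP-D3(BJ)/def2-SVP to M06-2X/6-311+G(d,p)//B3LYP-D3(BJ)/def2-SVP, in electronic energy in the gas phase, raises the barrier by 2.7 kcal/mol. Finally, going from B3LYP-D3(BJ)/def2-SVP to ωB97X-D/def2-SVP//B3LYP-D3(BJ)/def2-SVP, in electronic energy in the gas phase, raises the barrier by 3.4 kcal/mol.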